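In `CCC(=O)[C:4](=[CH2:2])[C:6](C(=O)OC)=[N+:3]=[N-:9]>>CCC(=O)[C:4]1=[C:6](C(=O)OC)[N:3]=[N:9][CH2:2]1`, the terminal methylene carbon C2 is double-bonded to C4, C4 carries a propanoyl group, and its neighbour C6 carries a methyl ester group as well as the diazo unit of N3 and N9. The step drawn here, read from left to right, is a 1,5-electrocyclisation of a vinyldiazo compound to a 3H-pyrazole.

What is each molecule? The reactant is an open chain with formal charges on two atoms, plus on N3 and minus on N9. The product has no formal charges and contains one five-membered ring with two neighbouring nitrogen atoms.

Which bonds are new, and which are gone? C2-N9 forms and closes the ring, which runs through C2, C4, C6, N3 and N9. No bond between two labelled atoms is gone. C4-C6, a single bond in the reactant, rises to a double bond. C2-C4 drops to a single bond. The carbon-nitrogen double bond at C6 is a single bond in the product.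

What stands at the reacting atoms in the product? C2 is a ring methylene carbon with two hydrogens. The two ends of the new double bond carry the two carbonyl groups, the ketone carbonyl on C4 and the ester carbonyl on C6. N3 and N9 carry neither hydrogen nor substituent.

All energies are electronic energies in the gas phase; by reaction energy is meant the difference between the reactant and the product, each at its lowest located minimum; both levels are run on one set of geometries, from B3LYP-D3(BJ)/def2-SVP. The reaction energy of this step is -1.4 kcal/mol at M06-2X/def2-TZVP, -5.9 kcal/mol at ωB97M-V/def2-TZVP, a shift of -4.5 kcal/mol. Among the 97 steps counted for this class, the median shift is -3.8 kcal/mol and eight of ten fall between -4.5 kcal/mol and -3.5 kcal/mol; this step, one of those counted, lies at the lower end of that span. With a further step of this class in hand, take 3.8 kcal/mol off the value at M06-2X/def2-TZVP, and the result estimates its reaction energy at ωB97M-V/def2-TZVP, give or take 0.7 kcal/mol, as far as that span reaches from the median; the margin is on the shift between the two levels alone, not on how accurate either level is. For this step the rule yields -1.4 kcal/mol less 3.8 kcal/mol, that is -5.2 kcal/mol; the calculation at ωB97M-V/def2-TZVP has -5.9 kcal/mol, a gap of 0.7 kcal/mol, inside the margin.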